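`C/[C:9](=[N:8]\c1ccccc1Cl)[O:2][c:1]1ccccc1`

C1-N8 has to be made and C1-O2 has to be broken in `C/[C:9](=[N:8]\c1ccccc1Cl)[O:2][c:1]1ccccc1>>C[C:9]([N:8](c1ccccc1Cl)[c:1]1ccccc1)=[O:2]`. Those are the two bonds that appear and vanish in the drawings, and two others change their order. O2-C9 is a single bond on the left and rises to a double bond on the right. C9-N8 is a double bond on the left and drops to a single bond on the right. Read along the reactant, the atoms C1, O2, C9 and N8 form an unbranched chain: C1 is the ring carbon of the phenyl group and is bound to O2, O2 is bound to C9, and C9 is bound to N8. The new bond joins the two ends of that chain, so the phenyl group passes from oxygen to nitrogen with its six-membered ring intact. C9 has the same three neighbours on both sides: the methyl carbon, O2 and N8. What alters at C9 is where its double bond lies. N8 starts with two neighbours, C9 and the chlorinated ring, and ends with three, C1 being the newcomer. O2 starts with two neighbours and ends with one, C9. The chlorine stands on the ring carbon next to the one bound to N8, and that ring stays on N8 throughout. No bond to the methyl group or to chlorine changes, and no hydrogen moves. Neither structure as drawn bears a formal charge. The two are isomers: an aryl imidate on the left, a tertiary amide with two aryl groups on nitrogen on the right. How high does the saddle point of this step stand?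

Each number in a solvent rests on single points at the gas-phase geometries, in electronic energy at B3LYP-D3(BJ)/def2-SVP, and is set against the gas phase; the barrier is counted from the minimum at the reactant end of the path; up to 0.5 kcal/mol counts as about the same. The calculation gives this migration of the phenyl group a barrier of 42.8 kcal/mol in the gas phase. In acetonitrile the conductor-like model lowers the barrier by 1.2 kcal/mol and SMD lowers it by 1.5 kcal/mol. In toluene the conductor-like model lowers the barrier by 0.6 kcal/mol and SMD lowers it by 1.1 kcal/mol. Acetonitrile leaves the barrier 0.6 kcal/mol below where toluene leaves it, both in the conductor-like model. Charges are IAO charges. The labelled atoms are C1, the ring carbon of the phenyl group, O2, the oxygen, C9, the carbon that bears the methyl group, and N8, the nitrogen that bears the chlorinated ring; at them C1-N8 forms, C1-O2 breaks, O2-C9 rises to a double bond and C9-N8 drops to a single bond. Signs aside, the labelled atoms bear about as much charge at the transition state as at the reactant end of the path. In every 100 steps computed alike whose labelled atoms bear about as much charge, signs aside, at the transition state, acetonitrile in the conductor-like model lowers the barrier in 46, raises it in 18 and leaves it about the same in 36: this step belongs to the 46 with the lower barrier; in SMD acetonitrile lowers this step's barrier.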